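In `C[C:4](=[O:8])[N-:2][N+:9]#[C:7]C(F)F>>C[c:4]1[o:8][c:7](C(F)F)[n:9][n:2]1` the one bond to be made joins C7 to O8, and the bonds to be altered, each kept between its own two atoms, are N2-C4, C7-N9 and C4-O8. As drawn, from left to right, this step is a ring closure of an N-acyl nitrile imine to a 1,3,4-oxadiazole. The reactant is an overall neutral molecule with two formal charges, built on an open chain of five atoms in the sequence O8, C4, N2, N9, C7. C4 is a carbonyl carbon: it carries a methyl group, a double bond to O8 and a single bond to N2. O8 stands at one end of the chain, with C4 as its sole neighbour. N2 bears the formal negative charge and has two neighbours, C4 and N9. N9 bears the formal positive charge and is linked to C7 by a triple bond. C7 stands at the other end of the chain and carries a difluoromethyl group. The two chain ends, O8 and C7, are therefore the atoms that have to become bonded. The methyl group on C4 and the difluoromethyl group on C7 stay where they are, and neither group holds a bond that changes. In the product, the new C7-O8 bond closes a five-membered ring of O8, C4, N2, N9 and C7. With the ring drawn in alternating bonds, C4-O8 drops to a single bond, N2-C4 rises to a double bond, and C7-N9 drops from a triple to a double bond. O8 now bears two carbons, C4 and C7, and the formal charges on N2 and N9 are gone. Counted from the reactant at its lowest located minimum: electronic energies, gas phase, geometries from B3LYP-D3(BJ)/def2-SVP throughout. This step's barrier is 7.5 kcal/mol at B3LYP-D3(BJ)/def2-SVP and 7.0 kcal/mol at B3LYP-D3(BJ)/def2-TZVP: it moves by -0.5 kcal/mol. That move has a median of -0.2 kcal/mol in its class (97 steps computed alike) and runs from -0.9 kcal/mol to -0.1 kcal/mol in eight of ten: this step lies inside that span. A small median move, -0.2 kcal/mol: what counts on a next step of this class computed alike is the allowance, 0.7 kcal/mol around the barrier at B3LYP-D3(BJ)/def2-SVP with the median added: it held in eight of ten or more of these steps. For this step the sum is 7.3 kcal/mol and the barrier at B3LYP-D3(BJ)/def2-TZVP 7.0 kcal/mol: 0.3 kcal/mol apart, within the allowance; with nothing added the two barriers lie 0.5 kcal/mol apart; this step is itself among the 97 steps counted.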